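Question: what does the step `c1csc(/[CH:4]=[CH:6]/[CH:5]=[CH2:3])c1.CCOC(=O)[C:7]#[CH:1]>>CCOC(=O)[C:7]1=[CH:1][CH2:3][CH:5]=[CH:6][C@H:4]1c1cccs1` make of its two molecules, atom by atom?

On the left, a thiophene ring sits on C4, bonded through its carbon next to sulfur, while C3 at the far end of the chain is a methylene end with two hydrogens. On the alkyne, an ethyl ester group sits on C7 through its carbonyl carbon, and C1 carries one hydrogen.

The step drawn here, read from left to right, is a Diels-Alder reaction with an alkyne as the dienophile.

Turning an acyl group about its bond to the alkyne carbon can give more than one saddle point, and only one of them is given here, so its barrier is not shown to be the lowest; in a check of twelve reactions of ester and ketone alkynes (b3lyp-d3bj with def2-svp, three starts each, one group turned) two or three were found, the next about as high as the lowest on ten.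

The diene `[CH2:3]=[CH:5]/[CH:6]=[CH:4]/c1cccs1` is a chain of four carbons, with double bonds C6-C4 and C3-C5 joined by the single bond C5-C6. The alkyne `[CH:1]#[C:7]C(=O)OCC`, ethyl propiolate, holds the triple bond C1-C7. The product `CCOC(=O)C1=CCC=C[C@H]1c1cccs1` is one molecule built from both.

New on the product side are two bonds, C3-C1 and C4-C7. They close a six-membered carbocycle, with the atoms in the order C7, C1, C3, C5, C6, C4. No bond between two atoms is gone entirely. The double bonds C3-C5 and C6-C4 each drop to a single bond, C5-C6 rises to a double bond, and the triple bond C1-C7 is a double bond in the product.

The ring therefore holds two double bonds, separated on one side by C3, now a methylene group between C1 and C5, and on the other by C4. C4 carries one hydrogen and the thiophene ring, and it is a stereocentre, drawn with one configuration. The ester on C7 and the thiophene on C4 stand on neighbouring ring carbons.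

All energies are electronic energies in the gas phase; by reaction energy is meant the difference between the separate, relaxed molecules of the two sides; the two levels differ in how the energy is computed, not in the structures: the geometries are those of B3LYP-D3(BJ)/def2-SVP.

This step's reaction energy reads -62.8 kcal/mol at M06-2X/def2-TZVP and -66.9 kcal/mol at ωB97M-V/def2-TZVP; that is a shift of -4.1 kcal/mol.

Among the 393 steps counted for this class, shifts run from -4.7 kcal/mol to -2.4 kcal/mol in eight cases of ten, with a median of -3.6 kcal/mol; this step, one of those counted, lies inside that span.

For a further step of this class, take 3.6 kcal/mol off its reaction energy at M06-2X/def2-TZVP to estimate the one at ωB97M-V/def2-TZVP, with a margin of 1.2 kcal/mol (how far that span reaches from its median); that margin is on the change of level alone.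

This step by the rule: -62.8 kcal/mol less 3.6 kcal/mol comes to -66.4 kcal/mol, against -66.9 kcal/mol at ωB97M-V/def2-TZVP; the two values lie 0.5 kcal/mol apart, inside the margin; taken over unchanged, the value at M06-2X/def2-TZVP would lie 4.1 kcal/mol from the one at ωB97M-V/def2-TZVP.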